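What is the barrier of the step `C=C([C:4](C)=[C:7]=[CH2:1])[N:5](C)C>>C=C1[C-:4](C)[C:7](=[CH2:1])[N+:5]1(C)C` at two levels of theory, where does it stand among steps of its kind, and what does that say for a next step of that kind? The steps of one class all share one pattern of changing bonds between the same elements; in this step a carbon-nitrogen bond forms and a carbon-carbon double bond becomes a single bond; the members are steps that start from one molecule, taken from a public data set and computed anew. Of a structure only the changing bonds, and which of them have an atom in common, decide on membership; 10 non-hydrogen atoms is the largest member's size. The bond to be made is N5-C7, between the amine nitrogen and the central carbon of the allene, and C7-C4 drops to a single bond. The reactant is an open-chain allene: C1, a methylene end, is doubly bonded to C7, and C7 is doubly bonded to C4. C4 bears a methyl group and is singly bonded to an unlabelled carbon. That carbon bears a methylene group through a double bond and is singly bonded to N5. N5 is a neutral tertiary amine nitrogen with two methyl groups. N5, the unlabelled carbon, C4 and C7 form a chain of four atoms, and N5-C7 joins its two ends. The product holds a four-membered ring of one nitrogen and three carbons. In that ring N5 bears its two methyl groups and a formal positive charge, C4 bears its methyl group and a formal negative charge, and C7 bears the methylene end C1 outside the ring. On geometries from B3LYP-D3(BJ)/def2-SVP throughout: electronic energies in the gas phase, with barriers from the minimum at the reactant end of the path. From M06-2X/def2-TZVP to ωB97M-V/def2-TZVP this step's barrier goes from 35.1 kcal/mol to 34.4 kcal/mol: by -0.7 kcal/mol. For that change the class's median is -1.2 kcal/mol over 96 steps computed alike; eight of ten lie between -2.0 kcal/mol and 0.0 kcal/mol; this step lies inside that span. Take the barrier at M06-2X/def2-TZVP of a next step computed alike and add the median of its class; the barrier at ωB97M-V/def2-TZVP should lie within 1.2 kcal/mol of that: of the steps counted, eight of ten or more bear that out. Left as it stands, this step's 35.1 kcal/mol at M06-2X/def2-TZVP lies 0.7 kcal/mol from its barrier at ωB97M-V/def2-TZVP; the sum with the median, 33.9 kcal/mol, is 0.5 kcal/mol off, within the allowance. This step is itself among the 96 steps counted.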